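What bonds change in `c1ccc(/[CH:6]=[CH:4]/[CH:8]=[CH:3]/COC[CH:7]=[CH2:1])nc1>>c1ccc([C@@H:6]2[CH2:1][C@@H:7]3COC[C@@H:3]3[CH:8]=[CH:4]2)nc1`, how high is the barrier, and how far does it shift from one calculation to the next?

Two new bonds have to be made: C3-C7 forms and C6-C1 forms. C3-C8 drops to a single bond. C4-C6 drops to a single bond. C7-C1 drops to a single bond. C8-C4 rises to a double bond. Nothing on this list breaks outright, and every pair of atoms joined in the reactant stays joined.

Now read the reactant along its chain. At one end stands a pyridine ring, joined to C6 through the carbon next to its nitrogen. C6 is double-bonded to C4, C4 is singly bonded to C8, and C8 is double-bonded to C3, a diene running C6, C4, C8, C3. C3 carries a tether of a methylene group, the ether oxygen and a second methylene group, and that tether ends at C7. C7 is double-bonded to C1, the methylene end of an alkene. So the diene and the alkene belong to one molecule. C3 pairs with C7, the carbon at the other end of the tether, and C6, which bears the pyridine ring, pairs with C1.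

In the product as drawn, C6, C1, C7, C3, C8 and C4 make up a six-membered carbon ring with one double bond, C8-C4. C3, C7, the two methylene groups and the oxygen make up a five-membered ring, and the two rings share C3-C7. C6, C7 and C3 are stereocentres in the product as drawn. What remains is the height of the barrier for this step.

Each number in a solvent rests on single points at the gas-phase geometries, in electronic energy at B3LYP-D3(BJ)/def2-SVP, and is set against the gas phase; the barrier is counted from the minimum at the reactant end of the path; up to 0.5 kcal/mol counts as about the same. For this ring closure the calculation gives a barrier of 17.4 kcal/mol in the gas phase. The conductor-like model leaves the barrier unchanged to the tenth of a kcal/mol in acetonitrile and raises it by 0.1 kcal/mol in toluene: both count as about the same as in the gas phase. The ether oxygen stays bonded to its two methylene carbons from reactant to product. SMD raises the barrier by 0.4 kcal/mol in acetonitrile and raises it by 0.5 kcal/mol in toluene: both count as about the same as in the gas phase. The pyridine nitrogen stands outside the labelled atoms and is bonded to none of them. For each solvent the two continuum models, the conductor-like one and SMD, give barriers within 0.5 kcal/mol of each other. Charges are IAO charges. The labelled atoms are the six carbons C1, C3, C4, C6, C7 and C8 of the diene and the alkene: C3-C7 forms, C6-C1 forms, C8-C4 rises to a double bond, C3-C8 drops to a single bond, C4-C6 drops to a single bond, and C7-C1 drops to a single bond. At the transition state the labelled atoms bear about as much charge, signs aside, as at the reactant end of the path. In every 100 steps computed alike whose labelled atoms bear about as much charge, signs aside, at the transition state, acetonitrile in the conductor-like model lowers the barrier in 46, raises it in 18 and leaves it about the same in 36: this step belongs to the 36 with about the same barrier; in SMD acetonitrile leaves this step's barrier about the same.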